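`CO[C:1]1=[CH:9][CH:2]=[CH:7]C1.N#C/[CH:3]=[CH:8]\C#N`

Two new carbon-carbon bonds have to be made in this step: C1-C3 forms and C7-C8 forms. They join the ends of the diene unit of `CO[C:1]1=[CH:9][CH:2]=[CH:7]C1` to the two alkene carbons of `N#C/[CH:3]=[CH:8]\C#N`. No bond of either drawn structure is broken outright. Within the diene, C1-C9 drops to a single bond and C2-C7 drops to a single bond, while C9-C2 rises to a double bond. In the alkene, C3-C8 drops to a single bond. C1 carries the methoxy group, and C3 and C8 each carry a cyano group. The product is the bicyclic adduct `CO[C@:1]12C[C@H:7]([CH:2]=[CH:9]1)[C@H:8](C#N)[C@@H:3]2C#N`, in which the methoxy group stands on a bridgehead carbon. At the saddle point the reacting atoms form a ring of six atoms, and the approach is endo.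

The saddle point and the minima on both sides of it were optimised at B3LYP-D3(BJ)/def2-SVP in the gas phase; every other level discussed below is a single point on those geometries. Two questions are open for a reader who meets only one value for this step. How high is the barrier at the level of the geometry, and how does the value differ when the same structures are evaluated at another level? As a convention for what comes next, energies are given in electronic energy at B3LYP-D3(BJ)/def2-SVP in the gas phase, unless something else is named, and a barrier is counted from the separated molecules.

For the geometry's own level the calculation finds a 3.4 kcal/mol barrier in electronic energy above the separated molecules at B3LYP-D3(BJ)/def2-SVP in the gas phase. The step as a whole comes with a -23.4 kcal/mol reaction energy in electronic energy between the separate, relaxed molecules of the two sides at B3LYP-D3(BJ)/def2-SVP in the gas phase.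

What remains when the dispersion term is left out? On the same geometries the result is a 14.5 kcal/mol barrier in electronic energy above the separated molecules at B3LYP/def2-SVP//B3LYP-D3(BJ)/def2-SVP in the gas phase. Stated as a difference, at B3LYP-D3(BJ)/def2-SVP, in electronic energy, the D3(BJ) dispersion term lowers the barrier, counted from the separated molecules, by 11.1 kcal/mol.

Next the basis set is exchanged, with the dispersion term kept. This evaluation returns a 2.4 kcal/mol barrier in electronic energy above the separated molecules at B3LYP-D3(BJ)/6-31G(d)//B3LYP-D3(BJ)/def2-SVP in the gas phase. Accordingly, going from B3LYP-D3(BJ)/def2-SVP to B3LYP-D3(BJ)/6-31G(d)//B3LYP-D3(BJ)/def2-SVP, in electronic energy in the gas phase, moves the barrier, counted from the separated molecules, by 0.9 kcal/mol, which counts as about the same.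

Two further levels complete the set. One of them has a 4.5 kcal/mol barrier in electronic energy above the separated molecules at M06-2X/6-31G(d)//B3LYP-D3(BJ)/def2-SVP in the gas phase, and its reaction energy appears as a -30.8 kcal/mol reaction energy in electronic energy between the separate, relaxed molecules of the two sides at M06-2X/6-31G(d)//B3LYP-D3(BJ)/def2-SVP in the gas phase. Against the level of the geometry, going from B3LYP-D3(BJ)/def2-SVP to M06-2X/6-31G(d)//B3LYP-D3(BJ)/def2-SVP, in electronic energy in the gas phase, raises the barrier, counted from the separated molecules, by 1.1 kcal/mol. The remaining level assigns this saddle point a 6.2 kcal/mol barrier in electronic energy above the separated molecules at ωB97X-D/def2-SVP//B3LYP-D3(BJ)/def2-SVP in the gas phase. For this last case, going from B3LYP-D3(BJ)/def2-SVP to ωB97X-D/def2-SVP//B3LYP-D3(BJ)/def2-SVP, in electronic energy in the gas phase, raises the barrier, counted from the separated molecules, by 2.8 kcal/mol.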